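`C[CH:8]=[CH2:4].[H]/[N:5]=[C:1](\C)O`

Which bonds have to be made and broken among C1, C8, N5 and C4 in `C[CH:8]=[CH2:4].[H]/[N:5]=[C:1](\C)O>>C[CH:8]1[CH2:4][NH:5][C:1]1(C)O`? Sorted by what happens to the bonds, this step stands with steps that start from two molecules, from a public data set, recomputed alike, in which likewise a carbon-carbon bond forms, a carbon-nitrogen bond forms, a carbon-carbon double bond becomes a single bond and a carbon-nitrogen double bond becomes a single bond. The sorting looks at the changing bonds and at which of them share an atom, at nothing beyond in the molecules; the members hold up to 10 non-hydrogen atoms.

What are the two molecules? The one on the left is propene: C8 carries a methyl group and one hydrogen and is double-bonded to C4, a methylene end. The one on the right is acetimidic acid: C1 carries a methyl group and a hydroxy group and is double-bonded to N5, and N5 carries one hydrogen.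

Which atom meets which? The carbon of the acid meets the methyl-bearing alkene carbon, and the nitrogen meets the methylene end. C1-C8 forms and N5-C4 forms. C8-C4 drops to a single bond, and C1-N5 drops to a single bond. No bond breaks in this step.

What is new in the product? The two new bonds close a four-membered ring, an azetidine. C1 is now a ring carbon bearing its methyl and hydroxy groups, C8 a ring carbon bearing its methyl group and one hydrogen, C4 a ring methylene, and N5 a ring nitrogen bearing one hydrogen.

Counted from the separated molecules: electronic energies, gas phase, geometries from B3LYP-D3(BJ)/def2-SVP throughout. 71.0 kcal/mol at M06-2X/def2-TZVP, 70.5 kcal/mol at ωB97M-V/def2-TZVP: this step's barrier moves by -0.5 kcal/mol between the two. Among the 85 steps of its class computed alike the median move is -1.0 kcal/mol; between -2.0 kcal/mol and -0.4 kcal/mol lie eight of ten: this step lies inside that span. To estimate the barrier at ωB97M-V/def2-TZVP of a next step computed alike, take its barrier at M06-2X/def2-TZVP, add the median of the class and keep 1.0 kcal/mol as allowance; eight of ten or more of the counted steps lay inside. Taken as it is, this step's barrier at M06-2X/def2-TZVP misses the one at ωB97M-V/def2-TZVP by 0.5 kcal/mol; the class's median added gives a sum of 70.0 kcal/mol, 0.5 kcal/mol away: within the allowance. The 85 steps counted include this step.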